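A: Start with the bonds. In `OC[C@@H:5]1[O:3]CC[CH2:2]1` the C5-H5 bond breaks, the C5-C2 bond breaks, and a new C2-H5 bond forms. The hydrogen leaves the ring carbon that carries the hydroxymethyl group and ends on the neighbouring methylene carbon.

B: So the ring of the drawn reactant, four carbons and one oxygen, is opened.

A: Yes. The product is `OC[C-:5]=[O+:3]CC[CH3:2]`. C2 has become the methyl end of a propyl chain on O3. C5 keeps the hydroxymethyl group and O3 as its neighbours, and it is drawn with a negative formal charge beside a positive O3.

B: And C5-O3 itself?

A: It is drawn single in the reactant and double in the product, so C5-O3 rises to a double bond.

B: What does the saddle point look like?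

A: Three of the four named atoms, C2, H5 and C5, form a ring there. C5-O3 is the changing bond that lies outside that ring. The saddle point and the minima on both sides were optimised at B3LYP-D3(BJ)/def2-SVP, and the other levels are single points on those structures.

B: Then the open questions. How high is the barrier for this step? How does the number differ at each of the other levels?

A: The convention before any energy: what follows is electronic energy at B3LYP-D3(BJ)/def2-SVP in the gas phase wherever nothing else is named, with each barrier counted from the minimum at the reactant end of the path.

B: Give me the shifts, one level after the other.

A: For the M06-2X single points, in electronic energy in the gas phase, the change from B3LYP-D3(BJ)/def2-SVP to M06-2X/def2-TZVP//B3LYP-D3(BJ)/def2-SVP raises the barrier, counted from the minimum at the reactant end of the path, by 3.1 kcal/mol.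

B: And with the other single points?

A: There, in electronic energy in the gas phase, the change from B3LYP-D3(BJ)/def2-SVP to ωB97M-V/def2-TZVP//B3LYP-D3(BJ)/def2-SVP raises the barrier, counted from the minimum at the reactant end of the path, by 2.9 kcal/mol.

B: Now the barriers themselves, in the same order of levels.

A: Keeping the structures of the saddle point and of the minima on both sides as B3LYP-D3(BJ)/def2-SVP gave them, the barrier in electronic energy above the minimum at the reactant end of the path in the gas phase is 82.8 kcal/mol at B3LYP-D3(BJ)/def2-SVP, 85.9 kcal/mol at M06-2X/def2-TZVP and 85.7 kcal/mol at ωB97M-V/def2-TZVP.

B: What about the energy between the two ends of the path?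

A: The geometry's own level yields a reaction energy of 60.1 kcal/mol in electronic energy between the minima at the two ends of the path at B3LYP-D3(BJ)/def2-SVP in the gas phase. Next stands a reaction energy of 60.3 kcal/mol in electronic energy between the minima at the two ends of the path at M06-2X/def2-TZVP//B3LYP-D3(BJ)/def2-SVP in the gas phase. The remaining single points come out with a reaction energy of 59.7 kcal/mol in electronic energy between the minima at the two ends of the path at ωB97M-V/def2-TZVP//B3LYP-D3(BJ)/def2-SVP in the gas phase.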